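`[cH:4]1cccc[c:3]1[NH:2][C:1]([C@H:6]1[C@H]([OH:5])[C@H]([C@H]([C@@H](O1)CO)O)O)=[O:7]`

We start at the bond C1-N2, the link between a carbonyl carbon and an amide nitrogen, and we put the whole molecule on the board: `[cH:4]1cccc[c:3]1[NH:2][C:1]([C@H:6]1[C@H]([OH:5])[C@H]([C@H]([C@@H](O1)CO)O)O)=[O:7]`. No bond forms or breaks: this is a rotation around the carbon-nitrogen bond in an N-aryl amide. Now we read the neighbours off the drawing. C1 holds O7 and C6, and C6 belongs to the sugar ring, where it sits beside the ring oxygen. N2 holds H2 and C3, and C3 opens a phenyl ring. OrbMol v2 (a neural network potential) provided both geometries and energies. The other ring carbons of the sugar carry hydroxyl groups and a hydroxymethyl group, and the hydroxyl oxygen O5 hangs on the ring carbon beside C6.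

The drawing leaves several matters open, and we write them down as questions. Which group stands beside O7 when the motion begins, and which when it ends? How do the groups on N2 pass the carbonyl oxygen on the way over? What happens to C1-N2 itself along the way? Do the bonds at N2 stay in one plane? Does the phenyl ring ride along stiffly, or does it turn as well? What becomes of the contact between H2 and O5? And what does the whole trip cost?

We take the torsions first. At the start C3 stands on the side of O7, and at the end H2 does. The torsion O7-C1-N2-H2 passes from about 175° through 64° at the saddle to about 5°. The torsion O7-C1-N2-C3 reads -65° in the transition state, against about 0° at the start and about -165° at the end. At the transition state both groups on N2 lean toward O7, one on each face of the carbonyl plane.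

We move our chalk to the axis and its nitrogen. C1-N2 measures 1.44 Å at the transition state, against 1.36 Å at the start and 1.37 Å at the end. The sum of the three bond angles at N2 is 360° at the start, about 340° at the saddle and 359° at the end. At the transition state C1-O7 is 1.20 Å; it is 1.21 Å at the start and 1.21 Å at the end. C1-C6 goes from 1.54 Å at the start to 1.53 Å at the transition state and to 1.54 Å at the end.

Next we look outward, at the groups that hang on the axis. A turn about N2-C3 comes with the motion. The tilt about N2-C3, counted from flat, moves from about 15° through about 25° in the transition state to about 60°. The contact H2···O5 comes to 4.5 Å at the transition state, against 2.2 Å at the start and 4.7 Å at the end.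

We finish the board with the energies. Counting starts at the starting form, in gas-phase electronic energy, save where noted. The path asks for a climb of 16.8 kcal/mol in electronic energy to the saddle point, alongside a free energy barrier of 16.4 kcal/mol at 298 K and one atmosphere (low modes treated after Grimme). The path was traced from a single initial conformer. The end form faces a barrier of 12.1 kcal/mol in electronic energy for the way back. The step ends 4.7 kcal/mol above its start in electronic energy. In free energy at 298 K, end minus start is 4.8 kcal/mol. Just one of the two paths over the top was followed. We add one last note at the foot of the board, on where these energies come from. OrbMol v2 approximates ωB97M-V/def2-TZVPD.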